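I look at the drawing and name what I see: `O=C(/[CH:8]=[CH:1]/c1c(C(F)(F)F)cccc1)Nc1cc2c(nc(C)cc2N)cc1.C1[CH:7]=[CH:9][CH:3]=[CH:2]1>>c12c(N)cc(nc2ccc(c1)NC([C@@H:8]1[C@H:1]([C@H:2]2[CH:3]=[CH:9][C@@H:7]1C2)c1c(C(F)(F)F)cccc1)=O)C`. C8 carries the amide carbonyl. C1 carries an aryl ring with a trifluoromethyl group on it. These two carbons share the double bond of the substrate. In the cyclopentadiene, C2 and C7 are the outer carbons of the diene unit, and a methylene group links them. C3 and C9 are the inner pair.

As drawn, the step is a Diels-Alder reaction.

Now I list the changes. Two bonds form: C1-C2 and C8-C7. C8-C1 becomes single. C2-C3 and C9-C7 drop to single bonds as well. C3-C9 rises to a double bond. The neural network potential OrbMol v2 gave the structures and energies. The potential aims to copy ωB97M-V/def2-TZVPD. Geometries and energies both include a correction from a small network taught on like steps at the potential's target DFT level.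

The two alkene carbons carry different groups. Does that make the two new bonds differ at the transition state? I go to the lengths. The saddle point shows lengths of 2.25 Å for C1-C2 and 2.16 Å for C8-C7. I fix one convention next: Wiberg bond orders and charges are from GFN2-xTB.

How far have the new bonds formed? I read a C1-C2 bond order of 0.29 at the saddle and a C8-C7 bond order of 0.34. And the old framework? The substrate's alkene has a C8-C1 bond order of 1.44. The diene unit has a C2-C3 bond order of 1.48, a C3-C9 bond order of 1.40 and a C9-C7 bond order of 1.45.

Which partner gives electrons? I check the charge. The cyclopentadiene has given up electron density at the saddle point, and the substrate has taken up electron density at the saddle point.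

How short are the new bonds in the product? I find C1-C2 of length 1.57 Å in the path's last minimum and C8-C7 measuring 1.56 Å at the end of the path.

That settles the geometry, so I turn to the energy. I take one convention for what comes: counting starts at the complex of the two partners, with gas-phase electronic energy.

How high is the climb? I get a 19.4 kcal/mol barrier. Where does the step finish? The balance is a -22.7 kcal/mol reaction energy, from the first minimum to the last. One conformer and arrangement of the partners was followed, and a lower one is not ruled out. The carbonyl group on the alkene lies away from the diene (exo), and the other approach is not told here.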